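A: Here is the step as drawn: `C1(C[C@@H](C(NCc2ccc(cc2)/C(N)=N/[H])=O)n2c(c(n[c:8](c12)[Cl:2])NCC(C)C)=O)(C)C.C[NH:4]C>>N/C(=N\[H])c1ccc(cc1)CNC(=O)[C@H]1n2c([c:8](nc(c2=O)NCC(C)C)[NH+:4](C)C)C(C)(C1)C.[Cl-:2]`. In the substrate C8 carries Cl2, and its two ring neighbours are a ring nitrogen and a fused carbon, which is bonded to a carbon with two methyl groups. Further round the same ring stand a carbonyl group and an amino group with an isobutyl chain. N4 of the dimethylamine carries two methyl groups and one hydrogen.

B: What changes between the two sides?

A: C8-N4 forms and C8-Cl2 breaks. In the product N4 keeps its hydrogen and carries a positive charge, and chloride leaves as an anion. In kind, the step is an attack by a neutral amine on a chlorine-bearing heteroaryl carbon.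

B: What is the barrier? And is it one number, or does it change with the kind of energy and with the zero of the count?

A: For what follows, counting starts at the isolated molecules, in gas-phase electronic energy, except where stated. The source of both energies and geometries is the neural network potential OrbMol v2. The step meets a 29.1 kcal/mol barrier in electronic energy above the separate molecules. The barrier comes from a single starting conformer.

B: That is bare electronic energy. Which number comes with free energy?

A: Here the low modes are treated after Grimme: each vibration's entropy lies between that of a harmonic oscillator and that of a free rotor, the softer vibrations nearer the rotor, while zero-point energy and enthalpy stay harmonic. The step then meets a 42.5 kcal/mol barrier in free energy (low modes treated after Grimme, 298 K, 1 atm) above the isolated molecules. Free energy instead of electronic energy raises the barrier measured from the isolated molecules by 13.4 kcal/mol.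

B: The two partners also form a pair. How high is the barrier counted from that pair?

A: The saddle point now shows a 39.8 kcal/mol barrier in electronic energy above the complex of the two partners. From the complex of the two partners the electronic barrier is 10.7 kcal/mol higher than from the separate molecules.

B: And in free energy?

A: That count shows a 40.5 kcal/mol barrier in free energy above the two partners' complex.

B: Where does the step lead?

A: It has a reaction energy that comes to -9.7 kcal/mol in electronic energy from one end of the path to the other, with the products still together as an ion pair (from the complex, not from the separated molecules). The potential was built to copy ωB97M-V with def2-TZVPD. To match DFT on steps of this kind, the energy of the saddle point was lowered by three tenths of a kcal/mol.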